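`COc1cccc([C:3](=[O:10])[CH:7]=[C:8]=[O:4])c1.CO[C:5]#[CH:1]>>COc1cccc(-[c:3]2[o:10][c:5](OC)[cH:1][c:8](=[O:4])[cH:7]2)c1`

`Fc1c(F)c(F)c([C:3]([CH:7]=[C:8]=[O:4])=[O:10])c(F)c1F.CO[C:5]#[CH:1]>>CO[c:5]1[o:10][c:3](-c2c(F)c(F)c(F)c(F)c2F)[cH:7][c:8](=[O:4])[cH:1]1`

Read from left to right, both reactions drawn here are of one class: each is a [4+2] cycloaddition of an alpha-oxoketene with an alkyne to a 4H-pyran-4-one.

In both reactions the alkyne partner is methoxyacetylene, in which C5 bears the methoxy group and C1 bears a hydrogen. The reacting chain of the other partner is also common to both: O10 is doubly bonded to C3, C3 is singly bonded to C7, C7 carries a hydrogen and is doubly bonded to the ketene carbon C8, and C8 carries O4. In the 3-methoxyphenyl member and the pentafluorophenyl member alike, two bonds form, O10-C5 and C8-C1, and they close a six-membered ring made up of O10, C5, C1, C8, C7 and C3. No bond breaks as drawn. O10-C3 drops to a single bond, C7-C8 drops to a single bond, C3-C7 rises to a double bond, and C5-C1 passes from a triple to a double bond.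

The one group that is changed is the aryl ring on C3. C3 gains no new neighbour, but it is bonded to O10, an atom that gains a bond, and it lies two bonds from C8, the other such atom of this partner. In the 3-methoxyphenyl member, the methoxy group stands meta to the ring's bond to C3. In the pentafluorophenyl member, fluorine occupies all five remaining ring positions. Each product is a pyranone with the aryl ring on C3, the methoxy group on C5 and O4 as the carbonyl oxygen on C8.

Either member's barrier starts from the separated molecules; a gap is called only where it is larger than 1.0 kcal/mol; the kind of energy and the medium stay the same throughout: electronic energy, in the gas phase; both levels are asked on one set of geometries, optimised at B3LYP-D3(BJ)/def2-SVP.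

For the 3-methoxyphenyl member the barrier at M06-2X/def2-TZVP is 10.7 kcal/mol, for the pentafluorophenyl member it is 8.1 kcal/mol: the pentafluorophenyl member has the lower one, by 2.6 kcal/mol.

At ωB97M-V/def2-TZVP the calculation gives 10.3 kcal/mol for the 3-methoxyphenyl member and 7.7 kcal/mol for the pentafluorophenyl member; the pentafluorophenyl member's is the lower by 2.6 kcal/mol.

From M06-2X/def2-TZVP to ωB97M-V/def2-TZVP the 3-methoxyphenyl member's barrier moves by -0.4 kcal/mol and the pentafluorophenyl member's by -0.4 kcal/mol; the gap, the pentafluorophenyl member's barrier less the 3-methoxyphenyl member's, stays at -2.6 kcal/mol: no move, to the tenth.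

Taking the counted pairs of the class together, 333 pairs of 229 reactions, a gap moves by 0.3 kcal/mol in the median where a barrier moves by 0.9 kcal/mol (sizes alone), and by 0.5 kcal/mol or less in eight pairs of ten; among the 231 pairs with a called gap at M06-2X/def2-TZVP the order is the same at ωB97M-V/def2-TZVP for 212, the other way round for none and too close to call for 19; this pair is among those counted.

When a further pair of the class is taken up, what the gap is at M06-2X/def2-TZVP serves as the estimate at ωB97M-V/def2-TZVP, and 0.5 kcal/mol is what eight of ten keep within; a single barrier is another matter: its median move, 0.9 kcal/mol, is at least twice the gap's, 0.3 kcal/mol; the 0.5 kcal/mol comes from the spread of the gaps' moves and holds nothing of the error of either level.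

With 0.0 kcal/mol, the move of this pair's gap lies within the 0.5 kcal/mol that eight of ten keep; the pair's order holds: the pentafluorophenyl member has the lower barrier at M06-2X/def2-TZVP and at ωB97M-V/def2-TZVP.

How often such an estimate holds was counted on some computed cases of the class; for further cases it may hold less often.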